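What can be claimed before any number is in hand? A forecaster had the drawn structures, the bonds that change, the level and the medium, and it saw nothing of what the calculation gave. A drawing says which atoms must meet. It says nothing of how high the pass is, or of how close those atoms stand when the top is reached. The drawing is this: `FC(F)(F)c1ccc([C:4]([CH:3]=[C:1]=[O:5])=[O:9])cc1.[CH2:10]=[O:7]>>FC(F)(F)c1ccc([C:4]2=[CH:3][C:1](=[O:5])[O:7][CH2:10][O:9]2)cc1`. The step drawn here, read from left to right, is a [4+2] cycloaddition of an alpha-oxoketene with a carbonyl compound to a 1,3-dioxin-4-one. Partner A is `[O:5]=[C:1]=[CH:3][C:4](=[O:9])c1ccc(C(F)(F)F)cc1`, which bears C1, C3, C4, O5 and O9, and partner B is `[CH2:10]=[O:7]`, which bears O7 and C10.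

Read the drawing before asking anything of it. In partner A, C1 is the central carbon of the ketene: it carries O5 by a double bond and is joined to C3 by another. C3 is bonded to C4, and C4 carries the ketone oxygen O9 and a benzene ring with the trifluoromethyl group in the para position. Partner B has a single carbon, C10, doubly bonded to O7. Two bonds form, O9-C10 and C1-O7. C4-C3 rises to a double bond, while O9-C4, C3-C1 and C10-O7 drop to a single bond. The product holds a six-membered ring.

What could be argued from that alone? The forecaster reasoned that C1 should be strongly electrophilic between O5 and the ketone. It expected the trifluoromethyl group to sharpen that electrophilicity. The forecaster judged that O7 would be the nucleophilic end, so C1-O7 should lead. It thought O9 would be a weak nucleophile toward C10, so O9-C10 should lag. The forecaster concluded that C1-O7 should be clearly the shorter of the two at the transition state. It reasoned that a ketene of this kind should react readily with a carbonyl partner. From that it guessed one figure for the barrier above the complex. The transition state should come early, before the new bonds had got far.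

Three things have to be known, then: the distances at the saddle point, how much bonding exists there, and the height of the climb. Start with the bond to C10. The optimised structure has an O9-C10 distance of 2.21 Å at the transition state. The forecast of 2.30 Å for O9-C10 is 0.09 Å longer than the calculated value and counts as a hit. At the ketene end, the saddle point has a C1-O7 distance of 2.16 Å. The forecast of 1.85 Å for C1-O7 is 0.31 Å shorter than the calculated value. Set side by side, C1-O7 at the transition state, 2.16 Å, is shorter than O9-C10, 2.21 Å. How far do these distances still have to go? The product end of the path has an O9-C10 distance of 1.42 Å at the product end of the path and a C1-O7 distance of 1.38 Å.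

A distance alone does not say how much bond is there, and that needs its own measure. Charges are IAO charges and bond orders are Wiberg bond orders in the IAO basis, at B3LYP-D3(BJ)/def2-SVP. The bond order of O9-C10 at the transition state, 0.16, and that of C1-O7, 0.17, are about the same. What of the bonds that were already drawn in the two partners? The chain of partner A shows C4-C3 with a bond order of 1.17 at the transition state, O9-C4 with a bond order of 1.63 and C3-C1 with a bond order of 1.49. Partner B shows C10-O7 with a bond order of 1.78, with O5-C1 with a bond order of 2.08 at the ketene end. How far has the ring closure come at this point? O9-C10 stands at 14% of its change in bond order, and C1-O7 stands at 16% of its change in bond order. The two forming bonds have made 15% of their change in bond order on average, with a synchronicity of 0.94 at the transition state. The blind forecast that the transition state would be early holds: this is an early transition state.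

Has charge passed from one partner to the other on the way up? The calculation assigns a net charge of -0.02 e on partner A at the transition state and a net charge of 0.02 e on partner B at the transition state. Which pair of frontier orbitals is the one to look at? The two levels in question are the HOMO of partner B at -7.4 eV at B3LYP-D3(BJ)/def2-SVP and the LUMO of partner A at -2.3 eV at B3LYP-D3(BJ)/def2-SVP. The gap from the HOMO of partner A to the LUMO of partner B at B3LYP-D3(BJ)/def2-SVP, 6.2 eV, is larger than the gap from the HOMO of partner B to the LUMO of partner A at B3LYP-D3(BJ)/def2-SVP, 5.1 eV.

That leaves the energies, and their convention has to be fixed before any of them can be read. The level is M06-2X/def2-TZVP//B3LYP-D3(BJ)/def2-SVP in the gas phase and the energies are given in electronic energy, unless something else is named; a barrier is counted from the complex of the two partners. What does it cost to bend each partner into its shape at the saddle point? The electronic distortion energy of partner B at B3LYP-D3(BJ)/def2-SVP in the gas phase, 1.0 kcal/mol, is smaller than that of partner A, 9.9 kcal/mol. Set against that cost stands an electronic interaction energy of -13.1 kcal/mol between the two distorted partners at the transition state at B3LYP-D3(BJ)/def2-SVP in the gas phase. What separates the two ends of the step? The path carries a reaction energy in electronic energy between the minima at the two ends of the path at M06-2X/def2-TZVP//B3LYP-D3(BJ)/def2-SVP in the gas phase that comes to -32.7 kcal/mol. And how high is the climb from the complex? Keeping the structures of the saddle point and of the minima on both sides as B3LYP-D3(BJ)/def2-SVP gave them, the barrier in electronic energy above the complex of the two partners in the gas phase is 4.5 kcal/mol at B3LYP-D3(BJ)/def2-SVP, 6.1 kcal/mol at B3LYP-D3(BJ)/def2-TZVP, 8.2 kcal/mol at ωB97X-D/6-311+G(d,p), 6.5 kcal/mol at ωB97X-D/def2-SVP and 8.9 kcal/mol at M06-2X/def2-TZVP. The blind forecast of 12.0 kcal/mol for the barrier in electronic energy above the complex of the two partners at M06-2X/def2-TZVP//B3LYP-D3(BJ)/def2-SVP in the gas phase lies 3.1 kcal/mol over the calculated value.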